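`[H]/N=N\[C:1](=O)[CH2:5][CH2:7]C`

The bonds to be made and broken at C1, C5, C7 and H7 stand in the labelled reaction `[H]/N=N\[C:1](=O)[CH2:5][CH2:7]C>>C[CH:7]=[CH2:5].[H]/N=N\[CH:1]=O`. The class of this step gathers steps that start from one molecule, drawn from two public data sets and recomputed alike, in each of which, as here, a carbon-hydrogen bond forms, a carbon-carbon bond breaks, a carbon-hydrogen bond breaks and a carbon-carbon single bond becomes a double bond. In the steps of one class the same bonds change and the same ones share an atom; the members have at most 10 non-hydrogen atoms. The reactant `[H]/N=N\[C:1](=O)[CH2:5][CH2:7]C` is one open-chain molecule with four carbons and two nitrogens. Its carbonyl carbon C1 bears the oxygen, the methylene carbon C5 and one nitrogen of a nitrogen-nitrogen double bond, and the other nitrogen of that pair carries a hydrogen. C5 is joined to C7, another methylene carbon, which carries a methyl group, the named hydrogen H7 and one further hydrogen. The hydrogen H7 is transferred from C7 to C1: C7-H7 breaks and C1-H7 forms. C5-C1 breaks, and this divides the molecule in two. C5-C7 rises to a double bond. At the saddle point the reacting atoms C1, C5, C7 and H7 form a ring of four atoms. One product is propene, `[CH2:5]=[CH:7]C`, where C5 is now a terminal methylene carbon and C7 bears one hydrogen and the methyl group. The other is `[H]/N=N\[CH:1]=O`, where C1 now bears the former H7 as a formyl carbon. Counted from the minimum at the reactant end of the path: electronic energies, gas phase, geometries from B3LYP-D3(BJ)/def2-SVP throughout. 73.3 kcal/mol at B3LYP-D3(BJ)/def2-SVP, 75.9 kcal/mol at ωB97M-V/def2-TZVP: this step's barrier moves by +2.6 kcal/mol between the two. The class's own record, 309 steps computed alike: a median move of +2.7 kcal/mol, eight of ten from +0.1 kcal/mol to +5.4 kcal/mol: this step lies inside that span. Take the barrier at B3LYP-D3(BJ)/def2-SVP of a next step computed alike and add the median of its class; the barrier at ωB97M-V/def2-TZVP should lie within 2.7 kcal/mol of that: the sum lay that near in eight of ten or more of the steps counted. This step's own barriers, 73.3 kcal/mol at B3LYP-D3(BJ)/def2-SVP and 75.9 kcal/mol at ωB97M-V/def2-TZVP, differ by 2.6 kcal/mol; with the median added the sum reads 76.0 kcal/mol and misses by 0.1 kcal/mol: within the allowance. This step belongs to the 309 steps counted.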